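Drawn as `C=C[N:2]=[N+:6]=[N-:1].C[C:7](C1CCC1)=[CH2:5]>>C=C[N:2]1[N:6]=[N:1][C@:7](C)(C2CCC2)[CH2:5]1`, the step makes two new bonds, N2-C5 and N1-C7, while C5-C7 drops to a single bond and N2-N6 drops to a single bond. The atoms N2, N6, N1, C7 and C5 then stand in one ring of five atoms.

The alkene in this reaction is `[CH2:5]=[C:7](C)C1CCC1`, with a cyclobutyl group on C7. Its counterpart in the second reaction is `[CH2:5]=[C:7](C)C(OC)OC`, with a dimethoxymethyl group on that same atom. Everything else is identical: the methyl group on C7, the methylene end C5, and the other reactant, `C=C[N:2]=[N+:6]=[N-:1]`. The varied group is attached directly to C7, one end of the new bond N1-C7.

A drawing alone leaves three things open. Does the barrier respond to this exchange at all, and in which direction? Does N1-C7 look different at the transition state? And what becomes of N2-C5, at the other end of the old double bond?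

The barrier has to be settled before anything else. Unless something else is named, barriers are counted from the separated molecules and given in electronic energy, in the gas phase, at ωB97M-V/def2-TZVP//B3LYP-D3(BJ)/def2-SVP. For this pair, from the cyclobutyl member to the dimethoxymethyl member the barrier in electronic energy above the separated molecules at ωB97M-V/def2-TZVP//B3LYP-D3(BJ)/def2-SVP in the gas phase goes down by 2.1 kcal/mol, from 21.4 kcal/mol to 19.3 kcal/mol.

That gap leaves open where the two reactions part at the transition state, if they part there at all. The varied group stands on C7, so the bond to ask about is N1-C7, with N2-C5 beside it as the measure. With the cyclobutyl group on C7, how do the two distances stand? N2-C5 at the transition state of the cyclobutyl member, 2.17 Å, and N1-C7, 2.16 Å, are about the same. And with the dimethoxymethyl group on C7? N2-C5 at the transition state of the dimethoxymethyl member, 2.16 Å, and N1-C7, 2.16 Å, are about the same.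

A distance is one measure of a forming bond; its bond order is another. By bond order is meant the Wiberg bond order in the IAO basis, at B3LYP-D3(BJ)/def2-SVP. Do the two members part in the progress of the forming bonds, or in how evenly those bonds change? The two members are about the same in the N2-C5 distance, the N1-C7 distance, the mean share of their change in bond order that the two forming bonds have made and the synchronicity, all at the transition state. Where on the path does this saddle point lie? The transition state is early in both members.

The products still have to be compared: does the new ring come out differently with the two groups on C7? The reaction energy in electronic energy between the separate, relaxed molecules of the two sides at ωB97M-V/def2-TZVP//B3LYP-D3(BJ)/def2-SVP in the gas phase for the cyclobutyl member, -35.4 kcal/mol, and that for the dimethoxymethyl member, -35.9 kcal/mol, are about the same.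

One check remains: how do the two barriers compare at the level that supplied the geometries? The barrier in electronic energy above the separated molecules at B3LYP-D3(BJ)/def2-SVP in the gas phase for the dimethoxymethyl member, 12.8 kcal/mol, is lower than that for the cyclobutyl member, 14.6 kcal/mol.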